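Which bonds change in the step `[nH]1c(=O)c(=O)n(c2ccccc12)C(=O)/[CH:1]=[CH:9]/c1ccccc1.[cH:5]1[cH:6]o[cH:4][cH:8]1>>c1cc2c([nH]c(=O)c(n2C([C@H:1]2[C@H:6]3O[C@@H:4]([C@@H:9]2c2ccccc2)[CH:8]=[CH:5]3)=O)=O)cc1`, what does its transition state look like, and how high is its barrier?

In the substrate, C1 and C9 are the two alkene carbons. C1 bears a hydrogen and the carbonyl group, whose carbon is joined to a nitrogen of the fused ring system, and that ring system carries two further carbonyl groups. C9 bears a hydrogen and the phenyl group. In the furan, C4 and C6 are the two carbons bonded to the ring oxygen, each with one hydrogen, and C8 and C5 lie between them on the other side of the ring.

The drawn structures pair C9 with C4 and C1 with C6: C9-C4 and C1-C6 form. In the product, C1-C9, C4-C8 and C5-C6 are single bonds and C8-C5 is a double bond. C1, C9, C4, C8, C5 and C6 make up one carbocycle there, and the oxygen bridges C4 and C6.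

This is a Diels-Alder reaction. The source of the energies and structures is a neural network potential, OrbMol v2. The potential was built to copy ωB97M-V/def2-TZVPD. A small network trained on similar steps at the potential's target DFT level corrected both geometries and energies.

The two alkene carbons carry different groups. Are the two new bonds equally long at the transition state, or is one of them shorter? In the calculation, C9-C4 at the transition state, 2.03 Å, is shorter than C1-C6, 2.19 Å.

How much bonding does each one show? Here, GFN2-xTB supplied charges and Wiberg bond orders. The saddle point has C9-C4 with a bond order of 0.41 in the transition structure and C1-C6 with a bond order of 0.30.

What of the bonds of the two partners? The alkene part has C1-C9 with a bond order of 1.36. The furan ring has C4-C8 with a bond order of 1.27, C8-C5 with a bond order of 1.56 and C5-C6 with a bond order of 1.32.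

Does charge pass between the partners, and in which direction? The furan has given up electron density at the transition state, and the substrate has taken up electron density at the transition state.

That leaves the energies. For what comes next, counting starts at the complex of both partners, in gas-phase electronic energy. This step has a 25.4 kcal/mol barrier. On the product side stands a -2.8 kcal/mol reaction energy from one end of the path to the other. Only one starting arrangement and conformer of the partners was followed. The carbonyl group on the alkene lies away from the diene (exo), and the other approach is not told here.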